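The problem as it is set: an alkene and an amide are to close a four-membered ring, `C[C:4](C)=[CH2:1].C[C:2](N)=[O:5]>>C[C:2]1(N)[O:5][CH2:1][C:4]1(C)C`. How high is the barrier, and how long are the two forming bonds, C2-C4 and O5-C1, at the transition state? The convention for the answer is this: barriers are counted from the separate reactants, each as the data set optimised it on its own; unless something else is named they are given in electronic energy, in the gas phase, at B3LYP-D3/TZVP. The energies are the RGD1 data set's own, at B3LYP-D3/TZVP; the set assigned the saddle point to this reaction with a trained classifier and reports no path followed from it at a DFT level; bond orders and charges are ours, at B3LYP-D3(BJ)/def2-SVP on the data set's geometries.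

What has to be known before any number? To begin with, which bonds change. The reactants are `C[C:4](C)=[CH2:1]` and `C[C:2](N)=[O:5]`, and the product is `C[C:2]1(N)[O:5][CH2:1][C:4]1(C)C`. In the alkene, C4 bears two methyl groups and C1 is the methylene end. In the amide, C2 bears a methyl group and the amino group and is doubly bonded to O5. In the product the four labelled atoms make up an oxetane ring. Two new bonds are needed for that: C2-C4 forms and O5-C1 forms. The double bond C4-C1 drops to a single bond, and C2-O5 drops to a single bond as well. At the saddle point the reacting atoms form a ring of four atoms.

What kind of transition state should that be? The forecaster reasoned that two double bonds have no easy face-to-face union into a four-ring, so that the saddle point should be polarised and uneven. It reasoned that O5 would act as the nucleophilic end of the carbonyl group and would attack the open methylene carbon C1. The positive charge was expected to build on C4, where the two methyl groups would support it, but this reasoning was mistaken, since nucleophilic attack on C1 would push negative charge onto C4. The forecaster argued that the amino group would make C2 a poor electrophile toward the substituted C4. The oxygen-carbon contact was therefore expected to be the tighter one, and the carbon-carbon contact was expected to be the wider one.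

How long are the two contacts, then? The calculation gives 2.12 Å for C2-C4 and 1.90 Å for O5-C1 at the transition state. On the carbon-carbon distance: the forecast of 2.40 Å for C2-C4 came out 0.28 Å too long. On the oxygen-carbon distance: the forecast of 2.02 Å for O5-C1 came out 0.12 Å too long, which counts as a hit.

A length alone does not say how much bonding is there, so what do the bond orders show? A word on terms is needed here: by bond order is meant the Wiberg bond order in the IAO basis, by charge the IAO charge, at B3LYP-D3(BJ)/def2-SVP on the data set's geometries. On the two new bonds the calculation finds that the bond order of O5-C1 at the transition state, 0.42, is larger than that of C2-C4, 0.34. The two former double bonds show a C4-C1 bond order of 1.26 at the transition state and a C2-O5 bond order of 1.16. Is the ring polarised at this point? The calculation gives O5 with a charge of -0.58 e and C2 with a charge of 0.45 e.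

Now the height. The forecaster expected a large cost. It thought the amide carbonyl a reluctant partner for this alkene, and it expected no conjugative help in the ring product. For this case the calculation gives a barrier of 65.7 kcal/mol in electronic energy at B3LYP-D3/TZVP in the gas phase (above the separate reactants, each as the data set optimised it on its own). On the barrier: the blind forecast of 49.0 kcal/mol for the barrier in electronic energy at B3LYP-D3/TZVP in the gas phase (above the separate reactants, each as the data set optimised it on its own) came out 16.7 kcal/mol too low.

What does the ring cost once it is closed, and what guards the way back? The calculation gives a reaction energy of 16.4 kcal/mol in electronic energy at B3LYP-D3/TZVP in the gas phase (between the molecules of the two sides, each as the data set optimised it on its own). For the reverse reaction it gives a 49.3 kcal/mol reverse barrier in electronic energy at B3LYP-D3/TZVP in the gas phase (above the product as the data set optimised it on its own).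

Answer: a barrier of 65.7 kcal/mol in electronic energy at B3LYP-D3/TZVP in the gas phase (above the separate reactants, each as the data set optimised it on its own); C2-C4 at 2.12 Å and O5-C1 at 1.90 Å at the transition state.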